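Which groups stand on the reacting atoms? Take the cyanomethyl member as drawn, `C/[N+:5]([CH2-:7])=[CH:6]\[C:1](C)=O.C[C:4]#[C:9]CC#N>>C[N:5]1[CH2:7][C:9](CC#N)=[C:4](C)[C@@H:6]1[C:1](C)=O`. In the azomethine ylide `[CH2-:7]/[N+:5](C)=[CH:6]/[C:1](C)=[O:8]`, C7 is a bare methylene end with a formal negative charge. N5 has a formal positive charge and bears a methyl group, and C6 bears one hydrogen and the acetyl group through C1. The alkyne `C[C:4]#[C:9]CC#N` has a methyl group on C4 and the cyanomethyl group on C9.

What must happen to these atoms? Two bonds form, C6-C4 and C7-C9. The triple bond C4-C9 is drawn as a double bond in the product, the double bond N5-C6 is drawn as a single bond there, and N5 stays between C6 and C7. The product `CC(=O)[C@H]1C(C)=C(CC#N)CN1C` holds a five-membered ring with one nitrogen in it. The azomethine ylide is the same in all four members, and the same two bonds form in each.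

What differs from member to member? Only the group on C9, the carbon that meets the methylene end C7. The alkynes are `C[C:4]#[C:9]C(F)F` for the difluoromethyl member, `C[C:4]#[C:9]c1ccoc1` for the 3-furyl member and `C[C:4]#[C:9]c1ncco1` for the oxazol-2-yl member. Two of the groups reach C9 through a saturated carbon. In the cyanomethyl member that carbon is a methylene with the cyano group beyond it, and in the difluoromethyl member it carries two fluorines and one hydrogen. The other two groups reach C9 through a ring carbon. The 3-furyl ring is a five-membered ring with one oxygen, joined at a carbon one atom removed from that oxygen. The oxazol-2-yl ring is a five-membered ring joined at the carbon between its nitrogen and its oxygen.

What order of barriers would one expect from these drawings? The forecaster reasoned that the order would depend on how each group tunes the alkyne. The forecaster expected that the oxazol-2-yl group would give the lowest barrier because it would conjugate with the triple bond and pull electron density out of it. The difluoromethyl group should withdraw by induction alone and should come next. The forecaster judged that the 3-furyl group would come after it because it should conjugate without much lowering of the empty orbital of the alkyne. The forecaster reasoned that the cyano group would reach the triple bond only weakly through the methylene; that alkyne should have the highest barrier.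

How high are the barriers, then? Energies are given in electronic energy at ωB97M-V/def2-TZVP//B3LYP-D3(BJ)/def2-SVP in the gas phase and a barrier is counted from the complex of the two partners, unless something else is named. The blind forecast that the barriers would rise in the order the oxazol-2-yl member, the difluoromethyl member, the 3-furyl member and the cyanomethyl member does not hold: in rising order of the barrier in electronic energy above the complex of the two partners at ωB97M-V/def2-TZVP//B3LYP-D3(BJ)/def2-SVP in the gas phase: the difluoromethyl member, 9.4 kcal/mol, and the oxazol-2-yl member, 10.3 kcal/mol, about the same; the cyanomethyl member, 13.2 kcal/mol; the 3-furyl member, 15.1 kcal/mol. Across the four members the calculation finds a range of 5.7 kcal/mol between the lowest and the highest value of the barrier in electronic energy above the complex of the two partners at ωB97M-V/def2-TZVP//B3LYP-D3(BJ)/def2-SVP in the gas phase in the series.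

Which other quantity changes from member to member? Start with the reaction energy. In rising order of the reaction energy in electronic energy between the minima at the two ends of the path at ωB97M-V/def2-TZVP//B3LYP-D3(BJ)/def2-SVP in the gas phase: the oxazol-2-yl member, -64.3 kcal/mol, and the difluoromethyl member, -63.7 kcal/mol, about the same; the 3-furyl member, -62.3 kcal/mol, and the cyanomethyl member, -62.2 kcal/mol, about the same. Does the reaction energy go along with the barrier here? Among the four members, in every pair that differs in both, the lower barrier in electronic energy above the complex of the two partners at ωB97M-V/def2-TZVP//B3LYP-D3(BJ)/def2-SVP in the gas phase goes with the lower reaction energy between the minima at the two ends of the path; in one further pair the barrier differs though the reaction energy does not.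

Next come the transition states themselves. The bond orders are of Wiberg's kind, in the IAO basis, at B3LYP-D3(BJ)/def2-SVP. How far have the two forming bonds come at these points? The transition state is early in all four members. For the two alkynes with a saturated carbon on C9, the two forming bonds have made 25% of their change in bond order on average at the transition state of the cyanomethyl member, and the two forming bonds have made 23% of their change in bond order on average at the transition state of the difluoromethyl member. In the pair with a ring on C9, the two forming bonds have made 26% of their change in bond order on average at the transition state of the 3-furyl member, and the two forming bonds have made 23% of their change in bond order on average at the transition state of the oxazol-2-yl member.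

What does each bond show on its own within one member? Take the 3-furyl member, where C6-C4 has made 23% of its change in bond order at the transition state of the 3-furyl member and C7-C9 has made 28% of its change in bond order. At the transition state of the 3-furyl member, C7-C9 and C6-C4 are about equally far along. Turning to the cyanomethyl member, C6-C4 has made 21% of its change in bond order at the transition state of the cyanomethyl member, and C7-C9 has made 29% of its change in bond order. The difluoromethyl member gives this pair: C6-C4 has made 20% of its change in bond order at the transition state of the difluoromethyl member, and C7-C9 has made 26% of its change in bond order. As for the oxazol-2-yl member, C6-C4 has made 20% of its change in bond order at the transition state of the oxazol-2-yl member, and C7-C9 has made 25% of its change in bond order.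

How evenly do the two bonds change? A single figure for each member answers that question. The calculation assigns a synchronicity of 0.84 at the transition state of the cyanomethyl member and a synchronicity of 0.87 at the transition state of the difluoromethyl member. The two members with a ring on C9 stand at a synchronicity of 0.92 at the transition state of the 3-furyl member and a synchronicity of 0.88 at the transition state of the oxazol-2-yl member.

And what separates the methylene end from the carbon that bears the group? The optimised structures have a C7-C9 distance of 2.27 Å at the transition state of the cyanomethyl member and a C7-C9 distance of 2.30 Å at the transition state of the difluoromethyl member. Those with a ring on C9 have a C7-C9 distance of 2.28 Å at the transition state of the 3-furyl member and a C7-C9 distance of 2.30 Å at the transition state of the oxazol-2-yl member.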